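Bonds to keep straight in `[CH2:9]=[O+:5][O-:2].C[OH:7]>>C[O:7][CH2:9][O:5][OH:2]`: C9-O7 and O2-H7 have to be made, O7-H7 has to be broken. The step drawn here, read from left to right, is a gas-phase addition of the O-H bond of a single water or alcohol molecule across a carbonyl oxide.

Now the partners, one at a time. The carbonyl oxide is `[CH2:9]=[O+:5][O-:2]`. C9 is a methylene carbon: besides O5 it carries two hydrogens and nothing else, so this end bears no alkyl group, no aryl group and no further heteroatom. C9 is double-bonded to O5, the central oxygen, and O5 carries the formal plus charge. O2 is the terminal oxygen, bonded to O5 alone, and it carries the formal minus charge. The molecule has three heavy atoms, and all three of them take part in the changes.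

The alcohol is methanol, `C[OH:7]`. O7 has two bonds, one to a methyl group and one to H7. That methyl group is the one substituent the step brings along, and it stays on O7 from left to right as drawn, with its three hydrogens untouched.

The product is `C[O:7][CH2:9][O:5][OH:2]`. Reading along it from the left gives the methyl group, O7, C9, O5, O2 and H7, an unbranched chain.

Now the changes at each atom. C9-O7 forms, and this joins the two molecules at the methylene carbon. C9 then has O7 and O5 as its two oxygen neighbours, and it keeps its two hydrogens. C9-O5 drops to a single bond. O7-H7 breaks, so O7 exchanges H7 for C9 and still has two bonds. O2-H7 forms, so the terminal oxygen of the carbonyl oxide ends up carrying the hydrogen that came from the alcohol. O5 keeps both of its neighbours, C9 and O2, and the oxygen-oxygen bond is drawn on both sides of the arrow. The formal charges on O5 and O2 are gone on the right, where every atom is drawn neutral. In all, two bonds form, one breaks, and two molecules become one.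

A bond's progress is the share made of its change in Wiberg bond order from end to end of the path; the energies, electronic, in the gas phase, at B3LYP-D3(BJ)/def2-SVP, count from the complex of the two partners. This step's barrier is 3.0 kcal/mol and its reaction energy -41.8 kcal/mol. The saddle point in numbers: C9-O7 2.06 Å (bond order 0.31), O2-H7 1.57 Å (bond order 0.22) and O7-H7 1.04 Å (bond order 0.66). The 79 steps of its class, computed alike, have a median of 27% for how far the three forming and breaking bonds have come at the saddle point, and eight of ten lie between 20% and 32%; here it is 19% on the mean: this step lies at the lower edge of that span, within a point of its end. Of these steps the half with a reaction energy of -31.0 kcal/mol or under has its saddle points at a median of 23%, the other half at 29%: in this class the bonds have come less far at the saddle points of the more downhill steps; this step is of the more downhill half. Three classes, computed alike and ordered by their median reaction energies, each with that median and, behind it, the median of how far the bonds have come at its saddle points: a Curtius rearrangement, 223 steps: -47.6 kcal/mol, 34%; this step's class, 79 steps: -31.0 kcal/mol, 27%; a 1,5-shift of an acyl group between the two oxygens of an enol ester of a 1,3-dicarbonyl compound, 213 steps: +0.2 kcal/mol, 50%. Eight of ten or more of the steps of this step's class keep within 7 points of its median; allow for as much on a next step of the class; less far the more downhill that next step is. At the more reliable ωB97M-V/def2-TZVP the median reaction energy for the Curtius rearrangement would be about -56 kcal/mol in place of -47.6 kcal/mol.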